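Let us start with what you can see in the drawing: `C[C:4]#[C:2][CH2:5][O:7][S:9]C>>C[C:4](=[C:2]=[CH2:5])[S@:9](C)=[O:7]`. On the left, C4 carries a methyl group and is triple-bonded to C2. C2 is joined to the methylene carbon C5, C5 to O7 and O7 to S9, and S9 carries the other methyl group. Which bonds change? Compare the two sides. C4-S9 forms and C5-O7 breaks. C2-C5 and O7-S9 each rise to a double bond. C4-C2 is drawn triple on the left and double on the right.

As drawn, from left to right, this step is a [2,3]-sigmatropic rearrangement of a propargylic sulfenate to an allenyl sulfoxide.

At the saddle point the reacting atoms form a ring of five atoms. That saddle point and the minima on both sides were optimised at B3LYP-D3(BJ)/def2-SVP in the gas phase, and every other level you meet here is a single point on those geometries. Two questions are open. How high is the barrier at the geometry's own level? And what does each of the other levels give? Unless the sentence names something else, read every energy as electronic energy at B3LYP-D3(BJ)/def2-SVP in the gas phase and every barrier as measured from the minimum at the reactant end of the path.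

At the geometry's own level, the calculation finds a barrier that comes to 22.9 kcal/mol in electronic energy above the minimum at the reactant end of the path at B3LYP-D3(BJ)/def2-SVP in the gas phase. The single points open with a barrier that comes to 24.0 kcal/mol in electronic energy above the minimum at the reactant end of the path at B3LYP/6-31G(d)//B3LYP-D3(BJ)/def2-SVP in the gas phase. Next stands a barrier that comes to 24.0 kcal/mol in electronic energy above the minimum at the reactant end of the path at PBE0-D3(BJ)/def2-SVP//B3LYP-D3(BJ)/def2-SVP in the gas phase. Change the basis set there and you have a barrier that comes to 18.0 kcal/mol in electronic energy above the minimum at the reactant end of the path at PBE0-D3(BJ)/def2-TZVP//B3LYP-D3(BJ)/def2-SVP in the gas phase. Then comes a barrier that comes to 30.1 kcal/mol in electronic energy above the minimum at the reactant end of the path at M06-2X/6-31G(d)//B3LYP-D3(BJ)/def2-SVP in the gas phase. The last of the series is a barrier that comes to 27.0 kcal/mol in electronic energy above the minimum at the reactant end of the path at ωB97X-D/6-311+G(d,p)//B3LYP-D3(BJ)/def2-SVP in the gas phase.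

Now, what separates the two ends of the path? Take the levels in the same order. You begin with a reaction energy of 8.6 kcal/mol in electronic energy between the minima at the two ends of the path at B3LYP-D3(BJ)/def2-SVP in the gas phase. The first single point has a reaction energy of 7.5 kcal/mol in electronic energy between the minima at the two ends of the path at B3LYP/6-31G(d)//B3LYP-D3(BJ)/def2-SVP in the gas phase. Next you read a reaction energy of 7.5 kcal/mol in electronic energy between the minima at the two ends of the path at PBE0-D3(BJ)/def2-SVP//B3LYP-D3(BJ)/def2-SVP in the gas phase. With the basis set changed, the value is a reaction energy of -5.1 kcal/mol in electronic energy between the minima at the two ends of the path at PBE0-D3(BJ)/def2-TZVP//B3LYP-D3(BJ)/def2-SVP in the gas phase. Then you meet a reaction energy of 11.7 kcal/mol in electronic energy between the minima at the two ends of the path at M06-2X/6-31G(d)//B3LYP-D3(BJ)/def2-SVP in the gas phase. The series closes with a reaction energy of 6.7 kcal/mol in electronic energy between the minima at the two ends of the path at ωB97X-D/6-311+G(d,p)//B3LYP-D3(BJ)/def2-SVP in the gas phase.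

How far does each barrier stand from the one at the geometry's own level? Go through the single points once more. To begin, with B3LYP-D3(BJ)/def2-SVP as the reference, B3LYP/6-31G(d)//B3LYP-D3(BJ)/def2-SVP gives a barrier, counted from the minimum at the reactant end of the path, that is 1.1 kcal/mol higher, in electronic energy in the gas phase. Next, with B3LYP-D3(BJ)/def2-SVP as the reference, PBE0-D3(BJ)/def2-SVP//B3LYP-D3(BJ)/def2-SVP gives a barrier, counted from the minimum at the reactant end of the path, that is 1.1 kcal/mol higher, in electronic energy in the gas phase. For the changed basis set, with B3LYP-D3(BJ)/def2-SVP as the reference, PBE0-D3(BJ)/def2-TZVP//B3LYP-D3(BJ)/def2-SVP gives a barrier, counted from the minimum at the reactant end of the path, that is 4.9 kcal/mol lower, in electronic energy in the gas phase. Then, with B3LYP-D3(BJ)/def2-SVP as the reference, M06-2X/6-31G(d)//B3LYP-D3(BJ)/def2-SVP gives a barrier, counted from the minimum at the reactant end of the path, that is 7.2 kcal/mol higher, in electronic energy in the gas phase. And to finish, with B3LYP-D3(BJ)/def2-SVP as the reference, ωB97X-D/6-311+G(d,p)//B3LYP-D3(BJ)/def2-SVP gives a barrier, counted from the minimum at the reactant end of the path, that is 4.1 kcal/mol higher, in electronic energy in the gas phase. Outside that comparison, ωB97M-V/def2-TZVP, which benchmarks usually find more accurate, gives this step a barrier of 23.8 kcal/mol and a reaction energy of -0.8 kcal/mol on the same geometries. By experiment this kind of rearrangement runs downhill, even where a calculation makes it uphill: in solution, propargylic sulfenates as a rule turn wholly into the allenyl sulfoxides.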